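Take the step as drawn: `C/[N:6]=[C:4](C)/[CH:7]=[C:1](/C)[O:2][C:9](=O)C1CC1>>C[N:6](/[C:4](C)=[CH:7]\[C:1](C)=[O:2])[C:9](=O)C1CC1`. The acyl carbon C9 carries a doubly bonded oxygen and a cyclopropyl ring, and it sits on O2. O2 sits on C1, which also bears a methyl group. N6 carries a methyl group and is doubly bonded to C4, and C4 bears a methyl group of its own. C7, with its one hydrogen, links C4 and C1. As drawn, from left to right, this step is a 1,5-shift of an acyl group from oxygen to nitrogen. What has to change? The N6-C9 bond forms and the O2-C9 bond breaks. C4-C7 rises to a double bond, and so does C1-O2. N6-C4 drops to a single bond, and so does C7-C1.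

The saddle point and the minima on both sides were optimised at B3LYP-D3(BJ)/def2-SVP, and every other level here is a single point on those geometries. Two things stay open. How high is the barrier at the geometry's own level, and how far does each number differ at the other levels?

Unless something else is named, an energy here is an electronic energy at B3LYP-D3(BJ)/def2-SVP in the gas phase, and a barrier is counted from the reactant at its lowest located minimum. For passage through the saddle point, the calculation gives a barrier in electronic energy above the reactant at its lowest located minimum at B3LYP-D3(BJ)/def2-SVP in the gas phase that comes to 5.8 kcal/mol. And the two sides? Between them lies a reaction energy in electronic energy between the separate, relaxed molecules of the two sides at B3LYP-D3(BJ)/def2-SVP in the gas phase that comes to -12.0 kcal/mol.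

Is that barrier tied to this basis set? Keep the functional and change the basis set. On those geometries, the new basis set returns a barrier in electronic energy above the reactant at its lowest located minimum at B3LYP-D3(BJ)/def2-TZVP//B3LYP-D3(BJ)/def2-SVP in the gas phase that comes to 6.9 kcal/mol. For the two sides it returns a reaction energy in electronic energy between the separate, relaxed molecules of the two sides at B3LYP-D3(BJ)/def2-TZVP//B3LYP-D3(BJ)/def2-SVP in the gas phase that comes to -10.6 kcal/mol. In electronic energy in the gas phase, the change from B3LYP-D3(BJ)/def2-SVP to B3LYP-D3(BJ)/def2-TZVP//B3LYP-D3(BJ)/def2-SVP raises the barrier, counted from the reactant at its lowest located minimum, by 1.1 kcal/mol.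

What does another functional do? It comes here in two basis sets. On the same geometries, the first basis set yields a barrier in electronic energy above the reactant at its lowest located minimum at M06-2X/6-31G(d)//B3LYP-D3(BJ)/def2-SVP in the gas phase that comes to 8.2 kcal/mol. Its counterpart for the two sides is a reaction energy in electronic energy between the separate, relaxed molecules of the two sides at M06-2X/6-31G(d)//B3LYP-D3(BJ)/def2-SVP in the gas phase that comes to -9.4 kcal/mol. In electronic energy in the gas phase, the change from B3LYP-D3(BJ)/def2-SVP to M06-2X/6-31G(d)//B3LYP-D3(BJ)/def2-SVP raises the barrier, counted from the reactant at its lowest located minimum, by 2.4 kcal/mol. The second basis set yields a barrier in electronic energy above the reactant at its lowest located minimum at M06-2X/def2-TZVP//B3LYP-D3(BJ)/def2-SVP in the gas phase that comes to 8.1 kcal/mol. The two sides now stand at a reaction energy in electronic energy between the separate, relaxed molecules of the two sides at M06-2X/def2-TZVP//B3LYP-D3(BJ)/def2-SVP in the gas phase that comes to -9.3 kcal/mol. In electronic energy in the gas phase, the change from B3LYP-D3(BJ)/def2-SVP to M06-2X/def2-TZVP//B3LYP-D3(BJ)/def2-SVP raises the barrier, counted from the reactant at its lowest located minimum, by 2.3 kcal/mol.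

Two further functionals remain, each in one basis set. What do they report? The first has a barrier in electronic energy above the reactant at its lowest located minimum at ωB97X-D/def2-TZVP//B3LYP-D3(BJ)/def2-SVP in the gas phase that comes to 7.6 kcal/mol. Beside it stands a reaction energy in electronic energy between the separate, relaxed molecules of the two sides at ωB97X-D/def2-TZVP//B3LYP-D3(BJ)/def2-SVP in the gas phase that comes to -10.8 kcal/mol. In electronic energy in the gas phase, the change from B3LYP-D3(BJ)/def2-SVP to ωB97X-D/def2-TZVP//B3LYP-D3(BJ)/def2-SVP raises the barrier, counted from the reactant at its lowest located minimum, by 1.8 kcal/mol. The second has a barrier in electronic energy above the reactant at its lowest located minimum at ωB97M-V/def2-TZVP//B3LYP-D3(BJ)/def2-SVP in the gas phase that comes to 7.5 kcal/mol. Beside that stands a reaction energy in electronic energy between the separate, relaxed molecules of the two sides at ωB97M-V/def2-TZVP//B3LYP-D3(BJ)/def2-SVP in the gas phase that comes to -9.9 kcal/mol. In electronic energy in the gas phase, the change from B3LYP-D3(BJ)/def2-SVP to ωB97M-V/def2-TZVP//B3LYP-D3(BJ)/def2-SVP raises the barrier, counted from the reactant at its lowest located minimum, by 1.6 kcal/mol.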